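The forecaster could see the two drawn reactants, the drawn product, the list of bonds that change and the kind of energy asked for. It could see no energy, no optimised geometry and no bond order. The reaction as drawn is `C[CH:4](C)[C:8](=O)CN.[CH2:1]=[CH2:9]>>C[CH:4](C)[CH2:1][CH2:9][C:8](=O)CN`. To fix the names, partner A is `C[CH:4](C)[C:8](=O)CN`, which bears C4 and C8, and partner B is `[CH2:1]=[CH2:9]`, which bears C1 and C9. In partner A the carbon C4 carries two methyl groups and is joined to the carbonyl carbon C8, which on its other side carries a methylene group with an amino group. Reading the structures alone, C4-C8 breaks, C4-C1 forms and C9-C8 forms. The two carbons of partner B end up spliced between the isopropyl group and the acyl group. The four reacting atoms, C4, C8, C9 and C1, close a ring of four atoms at the transition state.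

The forecaster reasoned that an exchange within four centres of this kind is disfavoured by orbital symmetry. It thought that no polar driving force would help, since to the forecaster ethylene was neither a good donor nor a good acceptor and C4 was not activated. The forecaster argued that the carbonyl group could stabilise the character developing at C8 as the old bond lengthens, and that the methyl groups could do the same at C4. The barrier was therefore expected to lie somewhat under that of an insertion into an unactivated alkane bond. The forecaster judged that a strong single bond would have to be largely given up before the new bonds could repay anything, so it expected a very large barrier all the same. The forecaster assumed an exothermic reaction, but it reasoned that the amount of bond breaking required would place the saddle point roughly midway. In the forecaster's view C4-C8 would be stretched well beyond its normal length there. The forming C4-C1 contact was expected to be still long.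

Geometry comes first in the calculated results. According to the calculation, the path runs in one stage, and the saddle point carries a single imaginary frequency of 812i cm-1. The breaking bond starts from C4-C8 at 1.53 Å at the reactant end of the path, and the optimised saddle point has C4-C8 at 2.10 Å at the transition state. On this length, the forecast of 2.15 Å for C4-C8 was 0.05 Å too long, which counts as a hit. The contact between the isopropyl carbon and partner B appears as C4-C1 at 2.41 Å. The forecast of 2.25 Å for C4-C1 was 0.16 Å too short. On the acyl side of the ring, C4-C1 at the transition state, 2.41 Å, is longer than C9-C8, 1.77 Å.

How far each bond has changed at this point is a matter of bond orders, and by bond order is meant the Wiberg bond order in the IAO basis, by charge the IAO charge, at B3LYP-D3(BJ)/def2-SVP. For the breaking bond, C4-C8 has covered 51% of the way to its product bond order at the transition state. Of the two forming bonds, C9-C8 has covered 61% of the way to its product bond order, whereas C4-C1 has covered 23% of the way to its product bond order. Across the ring, on average the three forming and breaking bonds stand at 45% of their change in bond order. As to where the saddle point lies on the path, the blind forecast that the transition state would be central holds: the saddle point is central.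

The height of the saddle point remains. For the convention, what follows is electronic energy at ωB97M-V/def2-TZVP on geometries from B3LYP-D3(BJ)/def2-SVP in the gas phase wherever nothing else is named, with each barrier counted from the separated molecules. The climb to the four-membered ring comes out as a 78.9 kcal/mol barrier in electronic energy above the separated molecules at ωB97M-V/def2-TZVP//B3LYP-D3(BJ)/def2-SVP in the gas phase. Against this value, the blind forecast of 72.0 kcal/mol for the barrier in electronic energy above the separated molecules at ωB97M-V/def2-TZVP//B3LYP-D3(BJ)/def2-SVP in the gas phase was 6.9 kcal/mol too low.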